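Which groups sit at the reacting atoms of `C[N-:2][N+:1]#[C:9]C(F)(F)F.C1[CH:3]=[CH:7]1>>C[N:2]1[N:1]=[C:9](C(F)(F)F)[C@H:3]2C[C@@H:7]12`? In `C[N-:2][N+:1]#[C:9]C(F)(F)F` the reacting atoms run in a chain: N2, N1, C9. A methyl group sits on N2, which carries the formal negative charge. N1 carries the formal positive charge and bears no group of its own: its neighbours are N2 and C9. C9 is joined to N1 by a triple bond and bears a trifluoromethyl group.

What does the other molecule bring? `C1[CH:3]=[CH:7]1` is cyclopropene, a ring of three carbon atoms. C3 and C7 are its two alkene carbons, joined by a double bond, and each bears one hydrogen atom. The remaining ring atom is a methylene group, bonded to both C3 and C7. Neither alkene carbon bears any other group.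

What kind of step is this?

As drawn, from left to right, this step is a 1,3-dipolar cycloaddition of a nitrile imine to an alkene.

Which bonds form? Two bonds form. C9-C3 is a new bond, and it joins the carbon that bears the trifluoromethyl group to one alkene carbon. N2-C7 is a new bond, and it joins the nitrogen that bears the methyl group to the other alkene carbon.

Which drawn bonds change their order? C9-N1 drops to a double bond. C3-C7 drops to a single bond. No bond breaks as drawn, and the formal charges on N2 and N1 are gone from the product.

What stands at the end of the step? The product is `C[N:2]1[N:1]=[C:9](C(F)(F)F)[C@H:3]2C[C@@H:7]12`. The methyl group stays on N2, and the trifluoromethyl group stays on C9. C3 and C7 each keep their hydrogen atom and stay bonded to the methylene group. The ring of three carbon atoms remains, and it shares C3-C7 with another ring, which runs through N2, N1, C9, C3 and C7.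

What lies between these two ends? At the saddle point N2, N1, C9, C3 and C7 form a ring of five atoms. A path was followed from that saddle point down to both ends.

How far have the forming bonds come there, and where does this step stand among its like?

At B3LYP-D3(BJ)/def2-SVP in the gas phase: electronic energies, counted from the complex of the two partners; a bond's progress is the share made of its change in Wiberg bond order between the path's two ends. This step's barrier is 3.2 kcal/mol and its reaction energy -92.1 kcal/mol. The saddle point in numbers: C9-C3 2.44 Å (bond order 0.18) and N2-C7 2.53 Å (bond order 0.15).

15%: so far, on the mean, the two forming bonds have come at the saddle point; over 273 steps of the class, computed alike, the median is 23%, and the middle eight tenths run from 19% to 26%: this step lies under the lower end of that span. Cut in two at their median reaction energy, -56.0 kcal/mol, these steps part so: the more downhill half has its saddle points at a median of 22%, the other half at 25%: in this class the bonds have come less far at the saddle points of the more downhill steps; this step is of the more downhill half. Beside two other classes computed alike, from the most downhill on, each with its median reaction energy and the median of how far the bonds have come at its saddle points: this step's own class, 273 steps: -56.0 kcal/mol, 23%; 434 steps of the kind a 1,3-dipolar cycloaddition of an azide to an alkene: -21.0 kcal/mol, 35%; 632 steps of the kind an electrocyclic ring opening of a cyclobutenone to a vinylketene: -1.5 kcal/mol, 59%. On a next step of this step's class allow for 4 points to either side of the class's median: eight of ten or more of its steps lie within that; less far the more downhill that next step is.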